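Student: how high is the barrier when the diene `C=C(C)C(=C)CC` adds to `C=O`, and how far does the number depend on the level that is named with it?

Tutor: Begin with the drawn structures, written with labels as `CC[C:9]([C:1](C)=[CH2:6])=[CH2:7].[CH2:2]=[O:8]>>CC[C:9]1=[C:1](C)[CH2:6][CH2:2][O:8][CH2:7]1`. In the diene the two inner carbons are C1 and C9. C1 bears a methyl group and the methylene end C6. C9 bears an ethyl group and the methylene end C7. The other molecule has only the methylene carbon C2 and the oxygen O8, joined by a double bond, with nothing but hydrogens on C2.

Now compare with the product `CC[C:9]1=[C:1](C)[CH2:6][CH2:2][O:8][CH2:7]1`. The bond C6-C2 forms and the bond C7-O8 forms, so a six-membered ring with one oxygen closes. Inside the diene, C6-C1 drops to a single bond and C9-C7 drops to a single bond, while C1-C9 rises to a double bond. In the other molecule, C2-O8 drops to a single bond. The methyl and ethyl groups end up on the two carbons of the new double bond.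

So the step is clear from the drawing. What stays open is a matter of energy. How high is the saddle point? What does each level give for it? For the conventions: the level is B3LYP-D3(BJ)/def2-SVP in the gas phase and the energies are given in electronic energy, unless something else is named; a barrier is counted from the separated molecules. The saddle point and the minima on both sides were optimised at that level, and every other level is a single point on those structures.

As for the height, with the saddle point and the minima on both sides kept as optimised at B3LYP-D3(BJ)/def2-SVP, the barrier in electronic energy above the separated molecules in the gas phase comes to 16.0 kcal/mol at B3LYP-D3(BJ)/def2-SVP, 22.5 kcal/mol at M06-2X/def2-TZVP and 16.4 kcal/mol at PBE0-D3(BJ)/def2-TZVP.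

The reaction energies belong in a paragraph of their own. The geometry's own level yields a reaction energy of -33.3 kcal/mol in electronic energy between the separate, relaxed molecules of the two sides at B3LYP-D3(BJ)/def2-SVP in the gas phase. Next comes a reaction energy of -33.1 kcal/mol in electronic energy between the separate, relaxed molecules of the two sides at M06-2X/def2-TZVP//B3LYP-D3(BJ)/def2-SVP in the gas phase. The third value is a reaction energy of -37.0 kcal/mol in electronic energy between the separate, relaxed molecules of the two sides at PBE0-D3(BJ)/def2-TZVP//B3LYP-D3(BJ)/def2-SVP in the gas phase.

Then the shifts of the barrier, in the same order of levels. In electronic energy in the gas phase, the change from B3LYP-D3(BJ)/def2-SVP to M06-2X/def2-TZVP//B3LYP-D3(BJ)/def2-SVP raises the barrier, counted from the separated molecules, by 6.5 kcal/mol. In electronic energy in the gas phase, the change from B3LYP-D3(BJ)/def2-SVP to PBE0-D3(BJ)/def2-TZVP//B3LYP-D3(BJ)/def2-SVP moves the barrier, counted from the separated molecules, by 0.4 kcal/mol, which counts as about the same.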